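Three bonds go on my list. I read them off the drawing: `Clc1ccc[c:4]([C:3](=[O:7])[N-:6][Br:8])c1>>Clc1ccc[c:4]([N:6]=[C:3]=[O:7])c1.[Br-:8]`. C4-N6 forms. C4-C3 breaks. N6-Br8 breaks. That is one bond made and two broken.

As drawn, from left to right, this step is a Hofmann rearrangement of an N-haloamide anion to an isocyanate and a halide ion.

I take the left side. N6 carries the formal negative charge and holds Br8. N6 is also joined to C3. C3 holds O7 by a double bond and is joined to the ring carbon C4. The chlorine stays on the ring on both sides, and I leave it alone. Now the right side. N6 stands on C4. C3 sits between N6 and O7, with a double bond to each. Br8 stands alone as `[Br-:8]`, with the negative charge. So the ring carbon C4 trades C3 for N6. C3-N6 rises to a double bond. O7 stays on C3. The atoms to watch are C4, C3, N6 and Br8.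

Now I need energies and bond orders, so I fix the terms. Unless something else is named, an energy here is an electronic energy at B3LYP-D3(BJ)/ma-def2-SVP (with p functions on hydrogen) in a conductor-like polarizable continuum model of water, and a barrier is counted from the minimum at the reactant end of the path; the geometries were optimised in that medium too. By bond order is meant the Wiberg bond order in the IAO basis, by charge the IAO charge.

I follow the path from the reactant end now. I put my finger on C4, N6 and Br8. At 2% of the stretch of the path in which the bonds change the electronic energy at B3LYP-D3(BJ)/ma-def2-SVP (with p functions on hydrogen) in a conductor-like polarizable continuum model of water is 4.4 kcal/mol above the minimum at the reactant end of the path, with C4-N6 at 2.31 Å (bond order 0.04), C4-C3 at 1.55 Å (0.89), N6-Br8 at 2.05 Å (0.87).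

How high is the climb? The calculation gives a barrier of 16.5 kcal/mol in electronic energy above the minimum at the reactant end of the path at B3LYP-D3(BJ)/ma-def2-SVP (with p functions on hydrogen) in a conductor-like polarizable continuum model of water. Beside it stands a barrier of 20.5 kcal/mol in electronic energy above the minimum at the reactant end of the path at ωB97M-V/def2-TZVP//B3LYP-D3(BJ)/ma-def2-SVP (with p functions on hydrogen) in a conductor-like polarizable continuum model of water.

Where does the transition state lie? The transition state lies at 42% of the stretch of the path in which the bonds change. How much of the change in bond order is done there? The three forming and breaking bonds have made 44% of their change in bond order at the transition state, on average: by that measure (under 40% early, over 60% late) it is central; where it lies on the way, in per cent of the stretch, is another measure.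

I turn to the order of events. Do N6-Br8 and C4-N6 change together or one after the other? Along the path N6-Br8 changes before C4-N6. And how do C4-C3 and N6-Br8 stand to each other along the path? Along the path C4-C3 lags behind N6-Br8. At what point does each bond reach half of its change? N6-Br8 reaches half of its change at 36% of the stretch of the path in which the bonds change, C4-N6 reaches half of its change at 51% of that stretch, and C4-C3 reaches half of its change at 53% of that stretch.

I go on past the barrier. Back to C4, C3 and N6. At 99% of the stretch of the path in which the bonds change the electronic energy at B3LYP-D3(BJ)/ma-def2-SVP (with p functions on hydrogen) in a conductor-like polarizable continuum model of water is 25.1 kcal/mol below the minimum at the reactant end of the path, with C4-N6 at 1.43 Å (bond order 0.96), C4-C3 at 2.15 Å (0.05), N6-Br8 at 3.08 Å (0.01).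

At 99% of that stretch the path is not yet at its end: the energy there lies 18.0 kcal/mol above the minimum at the product end of the path. The step has a -43.1 kcal/mol reaction energy in electronic energy between the minima at the two ends of the path at B3LYP-D3(BJ)/ma-def2-SVP (with p functions on hydrogen) in a conductor-like polarizable continuum model of water.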